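`COC(=O)c1ccc([C@H:5]2[CH2:7][C:2](OC)=[N:8]2)cc1`

The bonds to account for are C7-C5, C7-C2, N8-C5 and C2-N8, all of them among the labelled atoms of `COC(=O)c1ccc([C@H:5]2[CH2:7][C:2](OC)=[N:8]2)cc1>>COC(=O)c1ccc(/[CH:5]=[N:8]/[C:2](OC)=[CH2:7])cc1`. The step drawn here, read from left to right, is a four-electron ring opening of a 1-azetine.

The reactant holds a four-membered ring of three carbons and one nitrogen. Going round that ring, one meets C5, C7, C2 and N8, and N8 is bonded back to C5. C2 and N8 share the one double bond of the ring, and the other three ring bonds are single. In the product the ring is gone: the same four atoms make up an open chain in which C5 is bonded to N8, N8 to C2, and C2 to C7.

Four bonds change between these two drawings. C7-C5 breaks. It is the one bond lost outright, and no pair of atoms that is unbonded in the reactant becomes bonded in the product. Of the three remaining bonds, C7-C2 rises to a double bond, N8-C5 rises to a double bond, and C2-N8 drops to a single bond. The product therefore has a double bond at each end of the chain, and the two are linked through the nitrogen and C2.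

The groups on these atoms are few. C5 carries one hydrogen and a benzene ring, and that benzene ring bears a methyl ester group at the para position. C5 is the one stereocentre of the reactant. In the product it is a doubly bonded carbon that keeps its hydrogen and its benzene ring, and the drawn configuration is gone. C7 is a methylene group: it stands between C5 and C2 in the reactant and is a methylene end in the product. C2 bears a methoxy group through its oxygen on both sides of the reaction and carries no hydrogen. N8 has neither a hydrogen nor a substituent in either structure. The bond that breaks thus joins a methylene carbon to the carbon bearing the benzene ring, and the ring neighbour of that methylene on its other side is the carbon bearing the methoxy group. No bond of the ester group, the methoxy group or the benzene ring changes in the step.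

At B3LYP-D3(BJ)/def2-SVP in the gas phase: electronic energies, counted from the minimum at the reactant end of the path; a bond's progress is the share made of its change in Wiberg bond order between the path's two ends. 28.9 kcal/mol up to the saddle point, -1.3 kcal/mol from end to end of the path. At the saddle point C7-C5 measures 2.16 Å (bond order 0.53). 49%: so far the breaking bond has come at the saddle point; over 284 steps of the class, computed alike, the median is 46%, and the middle eight tenths run from 44% to 50%: this step lies at the upper edge of that span, within a point of its end. Cut in two at their median reaction energy, -6.2 kcal/mol, these steps part so: the more downhill half has its saddle points at a median of 45%, the other half at 47%: in this class the bonds have come less far at the saddle points of the more downhill steps; this step is of the less downhill half. Beside two other classes computed alike, from the most downhill on, each with its median reaction energy and the median of how far the bonds have come at its saddle points: 166 steps of the kind an intramolecular Diels-Alder reaction: -36.3 kcal/mol, 35%; 174 steps of the kind a 6 pi electrocyclic ring closure: -22.7 kcal/mol, 40%; this step's own class, 284 steps: -6.2 kcal/mol, 46%. Eight of ten or more of the steps of this step's class keep within 4 points of its median; allow for as much on a next step of the class; less far the more downhill that next step is. On the same geometries the more reliable ωB97M-V/def2-TZVP gives this step a barrier of 34.3 kcal/mol and a reaction energy of +5.4 kcal/mol. In electronic energy the path therefore ends above its start, not below. A path's ends need not be the lowest conformers: between the lowest located minima of the two sides, ωB97M-V/def2-TZVP gives an electronic reaction energy of +1.7 kcal/mol. At ωB97M-V/def2-TZVP the median reaction energy for this step's class would be about -1 kcal/mol in place of -6.2 kcal/mol.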